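Notes to self on `CCOC(=O)[C:2]#[N+:9][N-:8]C.N#CC[N:4]=[CH2:3]>>CCOC(=O)[C:2]1=[N:9][N:8](C)[CH2:3][N:4]1CC#N`. Reading the drawing: C2 carries the ester group and is triple-bonded to N9, which holds the formal plus charge. N8 holds the formal minus charge and carries a methyl group. On the other molecule, C3 is a methylene end, double-bonded to N4, and N4 carries a methylene group with a cyano group on it.

As drawn, from left to right, this step is a 1,3-dipolar cycloaddition of a nitrile imine to an imine.

Partner A is `CCOC(=O)[C:2]#[N+:9][N-:8]C`, which bears C2, N8 and N9, and partner B is `[CH2:3]=[N:4]CC#N`, which bears C3 and N4. Two bonds form, C2-N4 and N8-C3, and a five-membered ring closes through C2, N9, N8, C3 and N4. In the drawing, C2-N9 drops to a double bond and N4-C3 drops to a single bond.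

Open questions: how far apart are the atoms of each new bond at the saddle point, and how far has each bond come? The optimised structure has lengths of 2.21 Å for C2-N4 and 2.44 Å for N8-C3 at the transition state. For the progress, a note on terms: by bond order is meant the Wiberg bond order in the IAO basis, by charge the IAO charge, at B3LYP-D3(BJ)/def2-SVP. At this point the bond order of C2-N4 at the transition state, 0.23, and that of N8-C3, 0.18, are about the same. Of the bonds already present, the saddle point has a bond order of 1.99 for C2-N9 at the transition state, a bond order of 1.77 for N4-C3 and a bond order of 1.52 for N9-N8. Where between reactant and product does it lie? On average the two forming bonds stand at 19% of their change in bond order, and the transition state is early.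

Which partner gives electrons? Partner A has given up 0.03 e of charge at the transition state, and partner B has taken up 0.03 e of charge at the transition state.

Now the energies. Here the level is ωB97X-D/def2-TZVP//B3LYP-D3(BJ)/def2-SVP in the gas phase, energies are told in electronic energy and a barrier is measured from the separated molecules, save where something else is named. What does bending each partner into shape cost? The electronic distortion energy of partner B at B3LYP-D3(BJ)/def2-SVP in the gas phase, 3.4 kcal/mol, is smaller than that of partner A, 10.9 kcal/mol. Against that cost stands an electronic interaction energy of -15.3 kcal/mol between the two distorted partners at the transition state at B3LYP-D3(BJ)/def2-SVP in the gas phase.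

How high is the barrier? The calculation gives a 6.5 kcal/mol barrier in electronic energy above the separated molecules at ωB97X-D/def2-TZVP//B3LYP-D3(BJ)/def2-SVP in the gas phase. And where does the step end? The path ends at a reaction energy that comes to -63.5 kcal/mol in electronic energy between the separate, relaxed molecules of the two sides at ωB97X-D/def2-TZVP//B3LYP-D3(BJ)/def2-SVP in the gas phase.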